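`C[C:6](N/C=N\N)=[O:8].[H][H]>>C[CH:6](N/C=N\N)[OH:8]` is the first reaction of this case, and `[H]/N=[CH:10]/[CH:12]=O.C[CH:3]=[CH2:2]>>[H]/N=[CH:10]/[CH2:2][C@@H:3](C)[CH:12]=O` is the second. Each drawing carries labels on its reacting heavy atoms, and the discussion keeps to those labels throughout, adding the names Ha and Hb for the unlabelled atoms of the hydrogen molecule.

The first reaction takes in an acetyl compound and a hydrogen molecule. In the acetyl compound, C6 carries a methyl group and a nitrogen, and it is joined to O8 by a double bond. That nitrogen leads on to a carbon which stands in a carbon-nitrogen double bond, and the nitrogen of that double bond bears a terminal amino group. In the hydrogen molecule, Ha and Hb are bonded to each other and to nothing else. Hb-Ha breaks. C6-Ha forms, O8-Hb forms, and C6-O8 drops to a single bond, all in the same step. At the transition state the reacting atoms form a ring of four atoms: C6, O8, Hb and Ha. The two hydrogens thus go to the two ends of the carbonyl group, Ha to the carbon and Hb to the oxygen. In the product C6 bears four different substituents: the methyl group, the nitrogen, Ha and a hydroxyl group made up of O8 and Hb. The drawing assigns that carbon no configuration. The carbonyl group has gone, a hydroxyl group stands in the molecule that was absent at the start, and the stretch from the acetyl nitrogen out to the terminal amino group is drawn as it went in.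

Each barrier is counted from the separated molecules; all stand at ωB97M-V/def2-TZVP on geometries from B3LYP-D3(BJ)/def2-SVP in the gas phase. Temperature 298.15 K; zero-point and thermal terms from a frequency calculation at B3LYP-D3(BJ)/def2-SVP. From electronic energy to free energy, the first reaction's barrier in kcal/mol reads 64.6 (electronic energy), 65.7 (zero-point energy added), 63.8 (enthalpy), 73.3 (free energy, harmonic, 1 atm), 71.0 (free energy, low modes after Grimme, 1 M).

Propene and a two-carbon compound go into the second reaction. In the two-carbon compound, C10 is the carbon of an imine group whose nitrogen carries a hydrogen, C12 is the carbon of an aldehyde group, and these two carbons are bonded directly to each other. In propene, C2 is the methylene end of the double bond and C3 is the end that bears the methyl group. C12-C10 breaks. C3-C12 forms, C2-C10 forms, and C3-C2 drops to a single bond, all in the same step. At the transition state the reacting atoms again form a ring of four atoms: C3, C12, C10 and C2. Every atom in that ring is a carbon. The product is an open chain that runs through C10, C2, C3 and C12. The imine group remains on C10 at one end, the aldehyde group remains on C12 at the other, and the methyl group stands on C3. The double bond of propene has gone, and C3 is now a stereocentre with a configuration given in the drawing.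

The barrier of the second reaction, kind by kind, in kcal/mol: 60.0 (electronic energy), 60.9 (with zero-point energy), 60.1 (enthalpy), 72.9 (free energy, harmonic, 1 atm), 71.3 (free energy, low modes after Grimme, 1 M). Moving the standard state from 1 atm to 1 M lowers both free-energy barriers by 1.9 kcal/mol at 298.15 K (RT ln 24.46): in each reaction two molecules become one saddle point. The low modes' treatment after Grimme moves the first reaction's barrier by about -0.3 and the second's by about +0.3 kcal/mol in the last step, apart from the standard state.

The two drawings share a form. In each, a bond between two like atoms breaks, those two atoms go to the two ends of a double bond, and that double bond drops to a single bond. The reacting atoms in each case make up a ring of four atoms at the transition state. The bonds involved are another matter. The bond that breaks joins two hydrogens in the first reaction and two carbons in the second. The double bond that receives them is a carbon-oxygen bond in the first reaction and a carbon-carbon bond in the second. The products also differ in kind: the first reaction turns a carbonyl group into a hydroxyl group, whereas the second carries its imine group and its aldehyde group through unchanged and puts the carbons of propene between them. Set side by side, in the first reaction a hydrogen is among the atoms whose bonds form or break, in the second reaction none is; both start from two molecules and end as one; the two are paired because their electronic barriers lie within 5.0 kcal/mol, their heavy atoms within three, they share no molecule and are not of one class. In electronic energy the first reaction's barrier is the higher by 4.6 kcal/mol; in free energy (low modes after Grimme, 1 M) the two lie within 1.0 kcal/mol of each other: the gap has closed to within that mark. Zero-point energy gives +0.2, the step to enthalpy -1.1, the step to free energy -3.3 and the last step -0.7 kcal/mol to the first reaction's barrier less the second's: in sum -4.9 kcal/mol, from +4.6 kcal/mol in electronic energy to -0.3 kcal/mol in free energy (low modes after Grimme, 1 M); a plus raises the first reaction's barrier against the second's. Of the four steps the step to free energy moves the gap most; among pairs of this kind (a hydrogen at the changing bonds in one reaction alone; both from two molecules to one) chosen as this one is, computed alike, in which one step leads at all, it is that step in 42 of every 100. Going from enthalpy to free energy (harmonic, 1 atm) moves the second reaction's barrier by +12.8 and the first reaction's by +9.5 kcal/mol: the second reaction's step is the higher by 3.3 kcal/mol. Of the first reaction's step of +9.5 kcal/mol from enthalpy to free energy (harmonic, 1 atm), translation gives +8.3, rotation +0.9, the vibrations +0.3 kcal/mol. The second reaction: translation +10.6, rotation +5.3, vibrations -3.1 kcal/mol: together the step of +12.8 kcal/mol from enthalpy to free energy (harmonic, 1 atm). From the motion of whole molecules (translation and rotation) come 6.7 kcal/mol between the two steps, and 3.4 kcal/mol of that is taken back by the vibrations; in 82 of 100 pairs of this kind in which this step leads the larger of the two differences comes from the motion of whole molecules. In 67 of 100 pairs of this kind the zero-point step is the lower where a hydrogen is among the atoms whose bonds form or break; in this pair the two zero-point steps are about the same; here every pair of the kind is counted, whichever step leads, and only the two zero-point steps are compared.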